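What has to change in `O=[N+]([O-])[C:5](=[CH2:8])/[CH:7]=[CH:4]\[CH3:1]>>O=[N+]([O-])/[C:5]([CH3:8])=[CH:7]/[CH:4]=[CH2:1]`, and how high is the barrier of this step?

Begin with the two bonds at the hydrogen: H1-C8 forms and H1-C1 breaks. H1 is one of the three hydrogens of the methyl group, whose carbon is C1. C8 is the methylene end of the C5-C8 double bond. Now read along the chain as drawn: C1, C4, C7, C5, C8, five carbons in a row. The chain has double bonds at C4-C7 and C5-C8, with the single bond C7-C5 between them. C1 and C5 stand on the same side of the C4-C7 double bond as drawn.

Take H1 away from C1 and that carbon is short of a bond. Give H1 to C8 and that carbon has one bond too many, so the double bonds of the chain have to shift. C1-C4 rises to a double bond. C7-C5 rises to a double bond. C4-C7 drops to a single bond. C5-C8 drops to a single bond. Six bonds change in this step: two at H1 and four in the carbon chain.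

In the product C1 is a methylene end with two hydrogens, and C8 is a methyl group with three. The nitro group stays on C5, with its formal charges on nitrogen and on one oxygen at both ends of the reaction, and none of its bonds changes. As drawn, the nitro group and C4 stand on opposite sides of the C5-C7 double bond of the product.

That settles the bonds, and the height of the pass comes next.

No structure was relaxed in a solvent: each number there rests on single points at the gas-phase geometries and is set against the gas phase; energies are electronic, at B3LYP-D3(BJ)/def2-SVP, the barrier counted from the minimum at the reactant end of the path; 0.5 kcal/mol or less counts as about the same.

For this shift of H1, the calculation gives a barrier of 31.4 kcal/mol in the gas phase.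

In acetonitrile the conductor-like model lowers the barrier by 0.6 kcal/mol and SMD lowers it by 0.8 kcal/mol.

In toluene the conductor-like model lowers the barrier by 0.3 kcal/mol and SMD lowers it by 0.4 kcal/mol: both count as about the same as in the gas phase.

In the conductor-like model the barrier comes out about the same in acetonitrile and in toluene: 0.3 kcal/mol apart.

The charges are IAO charges.

The named atoms are the hydrogen H1 and the five chain carbons C1, C4, C7, C5 and C8: H1-C8 forms, H1-C1 breaks, C1-C4 and C7-C5 rise to double bonds, and C4-C7 and C5-C8 drop to single bonds.

Signs aside, the named atoms bear about as much charge at the transition state as at the reactant end of the path.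

In every 100 steps computed alike whose named atoms bear about as much charge, signs aside, at the transition state, acetonitrile in the conductor-like model lowers the barrier in 54, raises it in 13 and leaves it about the same in 33: this step belongs to the 54 with the lower barrier; in SMD acetonitrile lowers this step's barrier.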